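`CC(C)[C@@H](C)[c:4]1[n:8][s:2][c:5](=O)[o:9]1>>CC(C)[C@@H](C)[C:4]#[N+:8][S-:2].O=[C:5]=[O:9]`

`COC(OC)[C@H](C)[c:4]1[n:8][s:2][c:5](=O)[o:9]1>>COC(OC)[C@H](C)[C:4]#[N+:8][S-:2].O=[C:5]=[O:9]`

Read from left to right, both reactions drawn here are of one class: each is a loss of carbon dioxide from a 1,3,4-oxathiazol-2-one to a nitrile sulfide.

One swap separates the two structures: the isopropyl member carries an isopropyl group where the dimethoxymethyl member carries a dimethoxymethyl group. The rest of the drawn skeleton is shared. Both reactants are built on a five-membered ring, running C4, N8, S2, C5, O9 and back to C4, with an exocyclic oxygen double-bonded to C5. C4 holds the side chain, whose attachment carbon is a stereocentre bearing a hydrogen, a methyl group and the swapped group. That puts the swapped group on the carbon next to C4: it sits on no reacting atom itself, one carbon away from the ring.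

The drawn change is common to both members. Two ring bonds break, C4-O9 and S2-C5, and no new bond forms. The ring opens into two fragments. One product is carbon dioxide, made of C5, O9 and the exocyclic oxygen, with C5-O9 drawn there as a double bond. The other product is the nitrile sulfide, a chain of C4, N8 and S2 with C4-N8 drawn as a triple bond, a positive formal charge on N8 and a negative one on S2. The side chain stays on C4, swapped group included.

The zero of both barriers is the reactant at its lowest located minimum; a gap is called only where it is larger than 1.0 kcal/mol; the geometries come from B3LYP-D3(BJ)/def2-SVP for both levels; the numbers compared are electronic energies in the gas phase.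

At B3LYP-D3(BJ)/def2-SVP one finds a barrier of 32.0 kcal/mol for the isopropyl member and of 31.0 kcal/mol for the dimethoxymethyl member; the gap, 1.0 kcal/mol, is too close to call.

The isopropyl member's barrier stands at 38.5 kcal/mol and the dimethoxymethyl member's at 37.4 kcal/mol at ωB97M-V/def2-TZVP; between the two lies a gap of 1.1 kcal/mol, the dimethoxymethyl member being the lower.

The barriers move by +6.5 kcal/mol for the isopropyl member and by +6.4 kcal/mol for the dimethoxymethyl member between B3LYP-D3(BJ)/def2-SVP and ωB97M-V/def2-TZVP; taken as the dimethoxymethyl member's barrier less the isopropyl member's, the gap is -1.0 kcal/mol at B3LYP-D3(BJ)/def2-SVP and -1.1 kcal/mol at ωB97M-V/def2-TZVP, a move of 0.1 kcal/mol.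

Among 189 counted pairs that 157 reactions of the class form, the sizes of the moves have these medians: 7.5 kcal/mol for a barrier, 0.4 kcal/mol for a gap; for eight of ten gaps the move is 1.0 kcal/mol or less; taken over the 73 pairs whose gap is called at B3LYP-D3(BJ)/def2-SVP: the same order at ωB97M-V/def2-TZVP in 71, the other order in none, too close to call in 2; this pair is one of those counted.

If a further pair of this class is in question, the gap at ωB97M-V/def2-TZVP is usually found within 1.0 kcal/mol of the gap at B3LYP-D3(BJ)/def2-SVP; the barriers themselves move at least twice as far: 7.5 kcal/mol in the median against 0.4 kcal/mol; how true either level is lies outside these numbers.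

The gap of this pair moves by 0.1 kcal/mol, which lies within the 1.0 kcal/mol that covers eight cases of ten; too close to call at B3LYP-D3(BJ)/def2-SVP, the pair's order is called at ωB97M-V/def2-TZVP: the dimethoxymethyl member has the lower barrier.

How often such an estimate holds was counted on some computed cases of the class; for further cases it may hold less often.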